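`FC(F)(F)c1ccc2c(n1)n(Cc1nnc(-c3cccs3)o1)n[c:5]2[NH:4][C:2]([c:1]1scc[cH:3]1)=[O:6]` Start at the trifluoromethyl group on the pyridine ring, which shares an edge with a pyrazole ring. The pyrazole nitrogen next to the ring fusion carries a methylene link to an oxadiazole, with a thiophene at its far end. Now walk the other way, to the pyrazole carbon C5. It holds N4, which bears H4 and the carbonyl carbon C2. C2 carries O6 and reaches another thiophene through C1. The moving bond is C2-N4. What happens here is a rotation about the carbon-nitrogen bond of an N-aryl amide.

The forecaster read C2-N4 as the partial double bond of a secondary amide, with the barrier set by breaking the overlap between the nitrogen lone pair and the carbonyl. It took the start for the usual arrangement, with C5 on the oxygen side and H4 pointing away from O6, and judged it well stabilised by a coplanar fused ring, a ring hydrogen touching O6, H4 lying near the adjacent pyrazole nitrogen, and a conjugated thiophene with its sulfur near O6. At the end, it reasoned, H4 faced O6 and the bicyclic ring pressed against the thiophene, forcing the rings to twist and giving up those contacts, which put the end clearly above the start. It placed the barrier below that of a simple alkyl amide, as the heteroaryl ring shared the lone pair and the electron-rich thiophene fed the carbonyl. At the saddle it pictured a pyramidal nitrogen and lost resonance, with C2-N4 stretching.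

The neural network potential OrbMol v2 yielded the coordinates and energies. In the starting form C5 stands on the side of O6, and in the final form H4 does. Gas-phase electronic energy is meant, measured from the starting form. The path climbs to a saddle point 12.4 kcal/mol above the start. The path was followed from one starting conformer. The step ends 1.3 kcal/mol above its start, and the final form faces a return barrier of 11.1 kcal/mol. On the barrier the forecaster gave 15.5 kcal/mol, which is 3.1 kcal/mol too high. For the end minus the start the guess came to 4.5 kcal/mol, 3.2 kcal/mol too high. The potential was trained to match ωB97M-V in def2-TZVPD.

Geometry next, starting at the moving bond. C2-N4 is 1.37 Å in the starting form, 1.46 Å at the top of the barrier and 1.38 Å in the final form. For the axis at the saddle point the forecast stood at 1.44 Å, 0.02 Å too short. The sum of the three bond angles at N4 reads about 335° at the top of the barrier, against 358° in the starting form and 358° in the final form. The dihedral angle O6-C2-N4-H4 is about 165° in the starting form, 64° at the top of the barrier and about 5° in the final form. The torsion angle O6-C2-N4-C5 goes from about 5° through -61° at the top of the barrier to about -160°. At the top of the barrier C5 and H4 straddle the carbonyl plane and lean toward O6. A turn about N4-C5 comes with the motion. Now the thiophene end of the carbonyl. At the top of the barrier C2-C1 is 1.46 Å; it is 1.48 Å in the starting form and 1.49 Å in the final form. In the starting form the twist about C2-C1 (zero when flat) is about 15°, at the top of the barrier about 0°, in the final form about 20°. Just one of the two ways over the top was computed.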